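What happens, bond by bond, when this diazo compound meets this alkyne?

Let us read the drawing together: `COC(=O)[C:2](C)=[N+:3]=[N-:4].CC(=O)OC[C:7]#[C:6]C>>COC(=O)[C@:2]1(C)[N:3]=[N:4][C:7](COC(C)=O)=[C:6]1C`. On the left, C2 carries a methyl group and the methyl ester group, and it is bonded to N3, which in turn is bonded to the terminal N4. On the alkyne, C7 carries a methylene group that bears the acetate group, C6 carries a methyl group, and C6 and C7 are joined by the triple bond. The step drawn here, read from left to right, is a 1,3-dipolar cycloaddition of a diazo compound to an alkyne.

Now compare the two sides of the arrow. On the right, C2 is joined to C6 and N4 is joined to C7, so C2-C6 and N4-C7 are the two bonds that form. C2, N3, N4, C7 and C6 now make a ring of five atoms, and C2 still holds its methyl group and its ester group. C2-N3 drops to a single bond. C6-C7 drops to a double bond, with the methyl group still on C6 and the methylene group still on C7. N3-N4 is drawn double on both sides of the arrow.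

Now to the path itself. Here the level is B3LYP-D3(BJ)/def2-SVP in the gas phase, energies are told in electronic energy and a barrier is measured from the complex of the two partners, save where something else is named, and bond orders are Wiberg bond orders in the IAO basis.

Keep your eye on the distances C2-C6 and N4-C7 on the climb. 25% of the way along the stretch of the path in which the bonds change, the electronic energy at B3LYP-D3(BJ)/def2-SVP in the gas phase lies 23.8 kcal/mol above the complex of the two partners; C2-C6 measures 2.39 Å (bond order 0.18), N4-C7 measures 2.29 Å (0.20).

Where does the transition state lie on this stretch? 35% of the stretch of the path in which the bonds change lies before the transition state.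

How far have the two forming bonds come there in bond order? The two forming bonds have made 29% of their change in bond order at the transition state, on average: by that measure (under 40% early, over 60% late) it is early; where it lies on the way, in per cent of the stretch, is another measure.

How high does the transition state stand? The climb comes out as a barrier of 25.1 kcal/mol above the complex of the two partners, in electronic energy at B3LYP-D3(BJ)/def2-SVP in the gas phase. Beside it stands a barrier of 26.9 kcal/mol above the complex of the two partners, in electronic energy at ωB97M-V/def2-TZVP//B3LYP-D3(BJ)/def2-SVP in the gas phase.

Along the path the bonds change in one stage. At the transition state the reacting atoms form a ring of five atoms, and it is s-trans: the non-reacting carbonyl group on C2 has its oxygen on the side of its bond to C2 away from the double bond C2-N3.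

Turn to C2-C6 and N4-C7 once more, on the other side of the transition state. 98% of the way along the stretch of the path in which the bonds change, the electronic energy at B3LYP-D3(BJ)/def2-SVP in the gas phase lies 24.1 kcal/mol below the complex of the two partners; C2-C6 measures 1.59 Å (bond order 0.93), N4-C7 measures 1.51 Å (1.02).

The path goes on beyond the point at 98% of that stretch: the energy there is still 11.9 kcal/mol above the minimum at the product end of the path. The step as a whole has a reaction energy that comes to -36.0 kcal/mol between the minima at the two ends of the path, in electronic energy at B3LYP-D3(BJ)/def2-SVP in the gas phase. With the geometries unchanged, a better level, ωB97M-V/def2-TZVP, gives this step a reaction energy of -43.3 kcal/mol.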